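`c1c(COC)c[c:7]([c:3](-[c:8]2[c:4]([F:5])cc3c(N(CC)CC)ccc(C)c3[n:6]2)[c:9]1[O:2]C)[O:1]C`

A quinoline ring system and a benzene ring are joined by one single bond, which runs from C8, in the nitrogen-bearing ring of the quinoline, to C3 of the benzene ring. The other ring of the quinoline carries a diethylamino group and a methyl group, and the benzene ring carries a methoxymethyl group opposite C3. The molecule is drawn here: `c1c(COC)c[c:7]([c:3](-[c:8]2[c:4]([F:5])cc3c(N(CC)CC)ccc(C)c3[n:6]2)[c:9]1[O:2]C)[O:1]C`. The moving part is the benzene ring, which swings on C3-C8 while every bond stays in place. The step is a biaryl-type turn through the plane. Around C3-C8, C4 bears a fluorine, N6 is bare, C7 bears a methoxy group and C9 bears a methoxy group. A neural network potential named OrbMol v2 provided both geometries and energies.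

The blind forecast treated the molecule as a biaryl with every flanking position occupied but one, where N6 offered only a lone pair. It held that the rings began well twisted, somewhat short of perpendicular: the methoxy oxygens lay roughly in their own ring plane with their methyls pointing away from the bond, and although conjugation across C3-C8 gained from flattening and the nitrogen side asked little, the fluorine against a methoxy oxygen still pushed the rings apart. Lone pairs on the oxygens were also taken to repel F5 and the lone pair on N6. In the flat form, O1 had to pass N6 and O2 had to pass F5, and the forecaster judged the O2 and F5 contact the main cost, both steric and electrostatic, with electron-rich atoms pressed together. The O1 and N6 contact seemed sterically mild yet still repulsive, with lone pairs facing each other. Splayed exocyclic angles, a bond bent out of plane and some gain in conjugation were thought to relieve part of the cost. With fluorine small and the nitrogen free of hydrogen, the forecaster placed the barrier at a middling height, well below that of locked biaryls.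

The calculation followed the turn from the start through one saddle point to the end. At the saddle point C7 faces N6 and C9 faces C4. At the saddle point the dihedral angle C7-C3-C8-C4 comes to 178°. The twist of one ring against the other goes from about 65° before the turn to 4° in the transition state and to about 70° after the turn. The guess for the twist at the start, 63°, lay about 2° too narrow. The contacts named in the forecast read as follows. Where C7 passes N6, O1···N6 closes to 2.48 Å in the transition structure, and at the transition state, where C9 meets C4, O2···F5 is down to 2.36 Å. The geometry around the moving bond supplies further readings. C3-C8 comes to 1.52 Å at the saddle point, against 1.49 Å before the turn and 1.49 Å after the turn. The angle C3-C8-C4 reads 131° at the saddle, against 120° before the turn and 120° after the turn. Gas-phase electronic energy is meant, counted from the starting form, unless noted. This step has a barrier of 20.9 kcal/mol in electronic energy. The path was followed from one initial conformer. The same step carries a barrier of 21.5 kcal/mol in free energy at 298 K, low modes treated after Grimme. The guess of 14.0 kcal/mol for the barrier in electronic energy proved 6.9 kcal/mol too low. The potential approximates ωB97M-V with def2-TZVPD. The end lies at 0.1 kcal/mol in electronic energy against the start, which counts as level, and the free energy of the step at 298 K comes to 0.1 kcal/mol. One ring is symmetric about the axis in the drawing, so a turn in the opposite sense brings equivalent atoms together; it was not computed.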